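Let us begin with the frontier orbitals of the two molecules on the board. Partner A is `[O:4]=[c:1]1ccc(F)c[nH:9]1`, which bears C1, H9, O4 and N9, and partner B is `[OH2:8]`, which bears H8 and O8. For everything that comes, here the level is B3LYP-D3(BJ)/ma-def2-SVP (with p functions on hydrogen) in a conductor-like polarizable continuum model of water, energies are told in enthalpy and a barrier is measured from the separated molecules, save where something else is named; the geometries were optimised in that medium too. Partner A has the HOMO of partner A at -6.4 eV at B3LYP-D3(BJ)/ma-def2-SVP (with p functions on hydrogen) and the LUMO of partner A at -1.8 eV at B3LYP-D3(BJ)/ma-def2-SVP (with p functions on hydrogen). Partner B brings the HOMO of partner B at -8.8 eV at B3LYP-D3(BJ)/ma-def2-SVP (with p functions on hydrogen) and the LUMO of partner B at 1.2 eV at B3LYP-D3(BJ)/ma-def2-SVP (with p functions on hydrogen). Which filled orbital faces which empty one across the narrower gap? The gap from the HOMO of partner A to the LUMO of partner B at B3LYP-D3(BJ)/ma-def2-SVP (with p functions on hydrogen), 7.6 eV, is larger than the gap from the HOMO of partner B to the LUMO of partner A at B3LYP-D3(BJ)/ma-def2-SVP (with p functions on hydrogen), 7.1 eV.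

Now we write the step out in full: `Fc1cc[c:1](=[O:4])[nH:9]c1.[OH2:8]>>Fc1cc[c:1]([OH:4])[n:9]c1.[OH2:8]`. As drawn, from left to right, this step is a tautomerisation by a 1,3-proton shift over one relay molecule.

Let us read the drawing slowly. Partner A is a six-membered ring with a fluorine on it. In that ring, C1 carries O4, and its neighbour N9 carries H9. Partner B offers O8 with H8 on it. Following the labels, H9 moves from N9 to O8, and H8 moves from O8 to O4. Two bonds form, H9-O8 and O4-H8, and two break, H9-N9 and O8-H8. C1-O4 drops to a single bond. Our yardstick for bonds and atoms needs stating here: by bond order is meant the Wiberg bond order in the IAO basis, by charge the IAO charge. Now the open questions. Does O8 take up one hydrogen and pass on the other in one passage, or is there a stop along the way? How far has each of the four bonds come at the saddle point? Which partner gives up electrons?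

On the reactant side we start from an H9-N9 distance of 1.03 Å at the reactant end of the path and an O8-H8 distance of 0.99 Å. The optimised saddle point has H9-O8 at 1.29 Å and O4-H8 at 1.15 Å and H9-N9 at 1.22 Å and O8-H8 at 1.30 Å at the transition state. It carries a single imaginary frequency of 1409i cm-1. Which of the two new bonds has come further? At the transition state, O4-H8 is further along than H9-O8, and the bond order of H9-O8 at the transition state, 0.37, is smaller than that of O4-H8, 0.50. In terms of progress, O4-H8 has covered 62% of the way to its product bond order at the transition state, and H9-O8 has covered 45% of the way to its product bond order. For the two bonds that break, the bond order of H9-N9 at the transition state, 0.52, is larger than that of O8-H8, 0.38. And the carbonyl? Here we read C1-O4 with a bond order of 1.24 at the transition state. Where does this structure lie between the two ends? On average the four forming and breaking bonds stand at 52% of their change in bond order, and the saddle point is central. What of the relay through O8? Along the path O4-H8 and O8-H8 change together, and the path runs in one stage. Now the electrons: partner A has given up 0.09 e of charge at the transition state, and partner B has taken up 0.09 e of charge at the transition state.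

How high is the climb? The calculation gives a barrier that comes to 5.2 kcal/mol above the separated molecules, in enthalpy at B3LYP-D3(BJ)/ma-def2-SVP (with p functions on hydrogen) in a conductor-like polarizable continuum model of water. What does it cost to bend each partner into shape, and what comes back from their contact? The 20.0 kcal/mol of electronic energy to distort partner A, the 35.4 kcal/mol of electronic energy to distort partner B and the electronic interaction energy of -46.5 kcal/mol between them add up to the barrier of 8.9 kcal/mol in electronic energy above the separated molecules at B3LYP-D3(BJ)/ma-def2-SVP (with p functions on hydrogen) in a conductor-like polarizable continuum model of water. Where does the step end? It ends at a 4.4 kcal/mol reaction energy between the separate, relaxed molecules of the two sides, in enthalpy at B3LYP-D3(BJ)/ma-def2-SVP (with p functions on hydrogen) in a conductor-like polarizable continuum model of water.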